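What does this diazo compound do with the alkyne, and how high is the barrier?

Start from the groups on the reacting atoms in `COC(=O)[C:2](C#N)=[N+:1]=[N-:9].CS[C:7]#[CH:3]>>COC(=O)[C@:2]1(C#N)[N:1]=[N:9][C:7](SC)=[CH:3]1`. The step drawn here, read from left to right, is a 1,3-dipolar cycloaddition of a diazo compound to an alkyne.

In the diazo compound, the carbon C2 carries a methyl ester group and a cyano group beside the diazo unit, and it carries no hydrogen. C2 is joined by a double bond to N1, and N1 by a double bond to the terminal nitrogen N9. As drawn, N1 holds a positive formal charge and N9 a negative one.

In the alkyne, the two reacting carbons are C7 and C3, joined by a triple bond. C7 carries a sulfur atom, and that sulfur carries a methyl group. C3 carries one hydrogen.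

Now take the three-atom unit C2, N1, N9 and look across the arrow for the partner of each end. The labels say which atoms pair up: C2 pairs with C3, the carbon with the hydrogen, and N9 pairs with C7, the carbon with the sulfur.

Two bonds form: C2-C3 and N9-C7. C2-N1 drops to a single bond. C3-C7 drops from the triple bond of the alkyne to a double bond. N1-N9 is drawn as a double bond on both sides of the arrow, and the drawn product shows no formal charge on N1 or N9.

The new bonds close a ring of five atoms, made of three carbons and two nitrogens. In that ring C2 now has four single bonds, to the ester group, the cyano group, N1 and C3.

Both barriers count from the separated molecules, at B3LYP-D3(BJ)/def2-SVP, with geometries and harmonic frequencies of that level, as ideal gases at 298.15 K and 1 atm each; in this class two molecules meet at the saddle point. Added here are the changes in zero-point energy and thermal enthalpy and the entropy term, which is minus the temperature times the change in entropy. This reaction's barrier: 14.4 kcal/mol in electronic energy, 27.3 kcal/mol in free energy; the correction is +12.9 kcal/mol. The entropy term alone comes to +12.7 kcal/mol: at the saddle point two molecules move as one unit, and free motion has turned into vibration. Over 227 counted reactions of the class: a median of +12.8 kcal/mol, +11.6 kcal/mol to +14.4 kcal/mol for four in five; here it lies inside that range. Adding 12.8 kcal/mol to the electronic barrier of each of these reactions gave the one in free energy to within 1.6 kcal/mol in at least four cases in five: the margin to keep. This reaction's own sum, 27.2 kcal/mol, misses the computed 27.3 kcal/mol by 0.1 kcal/mol: inside the margin.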